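Look at this step as the structures give it: `COc1ccc([C:5]2=[CH:7][C:3](=O)[C@@H:2]2F)cc1>>COc1ccc(/[C:5]([CH:7]=[C:3]=O)=[CH:2]/F)cc1`. What strikes you? The forecaster thought at once of the fluorine on C2, and it reasoned that this atom would have to rotate inward, toward the ketene arm of the product.

As drawn, from left to right, this step is an electrocyclic ring opening of a cyclobutenone to a vinylketene.

Read the labels with me before going on. C2 carries the fluorine, C5 carries the methoxyphenyl group, and C3 carries the carbonyl oxygen. The atoms C2, C3, C7 and C5 make up the ring of the reactant. Going across the arrow, C3-C2 breaks, C3-C7 rises to a double bond, C5-C2 rises to a double bond and C7-C5 drops to a single bond.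

Now back to that inward fluorine. What should it do to the barrier? The forecaster argued that its lone pairs would repel the developing pi system during the inward turn. The forecaster expected the methoxyphenyl group on C5 to count for less than the fluorine, since it stands on neither end of the breaking bond. It reasoned that the carbonyl on C3 should help, because the breaking bond would feed straight into a ketene. The forecaster therefore expected a barrier above that of the unsubstituted ring.

And the saddle point? The forecaster pictured a stretched C3-C2 there, with the pi bonds on the move and the ring short of flat. It concluded that the transition state would be central.

Now for the calculation. How high is the climb? One convention comes first: unless something else is named, an energy here is a free energy (harmonic, 1 M) at ωB97M-V/def2-TZVP on geometries from B3LYP-D3(BJ)/def2-SVP in the gas phase, and a barrier is counted from the minimum at the reactant end of the path. The climb comes out as a barrier of 35.3 kcal/mol in free energy (harmonic, 1 M) above the minimum at the reactant end of the path at ωB97M-V/def2-TZVP//B3LYP-D3(BJ)/def2-SVP in the gas phase. The blind forecast of 34.0 kcal/mol for the barrier in free energy (harmonic, 1 M) above the minimum at the reactant end of the path at ωB97M-V/def2-TZVP//B3LYP-D3(BJ)/def2-SVP in the gas phase lies 1.3 kcal/mol under the calculated value and counts as a hit.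

What separates the two ends of the path? You get a 0.2 kcal/mol reaction energy in free energy (harmonic, 1 M) between the minima at the two ends of the path at ωB97M-V/def2-TZVP//B3LYP-D3(BJ)/def2-SVP in the gas phase. Next, the shape of the route: the path has a single stage. The saddle point on it carries a single imaginary frequency of 607i cm-1.

Turn now to the bond that breaks. The optimised structures have C3-C2 measuring 1.57 Å at the reactant end of the path and C3-C2 measuring 2.12 Å at the transition state. The forecast of 2.12 Å for C3-C2 is exactly the calculated value and counts as a hit.

To look inside the saddle point you need one more convention: the charges are IAO charges and the bond orders are of Wiberg's kind, in the IAO basis, at B3LYP-D3(BJ)/def2-SVP. What do the two ends of the breaking bond carry? Compare a charge of 0.35 e on C3 at the reactant end of the path with a charge of 0.40 e on C3 at the transition state. Then set a charge of 0.12 e on C2 at the reactant end of the path beside a charge of 0.04 e on C2 at the transition state.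

How far have the bonds come? The breaking bond shows a bond order of 0.40 for C3-C2, and C3-C2 has covered 59% of the way to its product bond order. Around it you read a bond order of 1.37 for C3-C7, a bond order of 1.27 for C5-C2 and a bond order of 1.31 for C7-C5. As for the position of the saddle point on the path, the blind forecast that the transition state would be central holds: the saddle point is central.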